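On the reactant side stand a primary amide, whose carbonyl carbon carries an amino group and a methylene group bound to a methylamino nitrogen, and a molecule of dihydrogen: `CNC[C:4](N)=[O:9].[H][H]>>CNC[CH:4](N)[OH:9]`. Across the carbonyl group the bonds C4-Ha and O9-Hb form, and Hb-Ha breaks; the product is a carbon bearing hydroxyl, amino and hydrogen. The reacting atoms form a ring of four atoms at the transition state. For the amide and dihydrogen, where the path begins, the two partners lie side by side in one complex.

Reactant end of the path, transition state, product end: in that order, the Wiberg orders (IAO basis, at B3LYP-D3(BJ)/def2-SVP) of the bonds that change: C4-Ha 0.00, 0.19, 0.92; O9-Hb 0.02, 0.49, 0.87; Hb-Ha 0.98, 0.29, 0.00; C4-O9 1.70, 1.18, 0.95. Within the dihydrogen molecule and its two contacts to the carbonyl group, of the bonds that form or break, Hb-Ha, which breaks, has come furthest at the transition state, 71% of its change in bond order, and C4-Ha, which forms, least, 20%. The synchronicity at the transition state is 0.71: it is counted only over the bonds that form or break (C4-Ha, O9-Hb and Hb-Ha), not over those that only change their order, and 1 would mean that all of them have gone through the same share of their change in bond order.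

Atom by atom, the IAO charge, at B3LYP-D3(BJ)/def2-SVP, in e at the reactant end of the path, the transition state, the product end: Ha -0.04, -0.47, 0.06; Hb 0.02, 0.30, 0.33; O9 -0.50, -0.54, -0.54; C4 0.43, 0.48, 0.22. Ha is the hydrogen of dihydrogen that ends on the carbonyl carbon C4, beside the amino group and the methylene group; at the transition state Ha is more negative than at the reactant end of the path, by 0.43 e, and than at the product end, by 0.53 e. Hb is the other hydrogen of dihydrogen, the one that ends on the carbonyl oxygen O9 as the hydroxyl hydrogen; on the way to the transition state Hb has become more positive by 0.28 e: the largest such shift among the named atoms. Added up over the changing bonds that end at one atom, the Wiberg orders at the reactant end of the path, at the transition state and at the product end come to: Ha (C4-Ha and Hb-Ha): 0.98, 0.48, 0.92, lowest at the transition state; Hb (O9-Hb and Hb-Ha): 1.00, 0.78, 0.87, at the transition state neither lowest nor highest by as much as 0.10. Lowest at the transition state, by 0.10 or more against both ends, in 95, neither lowest nor highest by that much in 5, highest in 0: that is how the sum of the orders of an atom's changing bonds stands in every 100 named atoms, in the steps computed for this set as this one was, that have two or more such bonds and are more negative at the transition state than at either end of the path; Ha is among the 95 with the lowest sum at the transition state.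

For the addition of dihydrogen across the amide carbonyl group through this four-membered arrangement, the calculation gives a barrier in electronic energy above the separated molecules at ωB97M-V/def2-TZVP//B3LYP-D3(BJ)/def2-SVP in the gas phase that comes to 63.6 kcal/mol.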